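`C1CC1[C:8]([CH:3]=[CH2:6])=[CH2:1].N#C[C:2]#[C:5]C#N>>N#C[C:2]1=[C:5](C#N)[CH2:1][C:8](C2CC2)=[CH:3][CH2:6]1`

`CC(=O)O[C:8]([CH:3]=[CH2:6])=[CH2:1].N#C[C:2]#[C:5]C#N>>CC(=O)O[C:8]1=[CH:3][CH2:6][C:2](C#N)=[C:5](C#N)[CH2:1]1`

Each of the two reactions drawn here, read from left to right, is a Diels-Alder reaction with an alkyne as the dienophile.

The single change between the two structures is the group on C8: a cyclopropyl ring, bound through one of its carbons, in the cyclopropyl member, and an acetoxy group, bound through its ester oxygen, in the acetoxy member. The rest of the drawing is common to both reactions. The diene is a chain of four carbons, C1, C8, C3 and C6, with its double bonds at C8-C1 and C6-C3. Its partner is dicyanoacetylene, an alkyne whose triple bond C2-C5 carries one cyano group on each carbon. Two bonds form, C6-C2 and C1-C5, and no bond breaks. C6-C3 and C8-C1 drop to single bonds, C3-C8 rises to a double bond, and C2-C5, triple in the alkyne, is a double bond in the product. C8 is an inner carbon of the diene: it gains no bond to the alkyne, and it stands next to C1, which does. Each product is a six-membered ring of C1, C8, C3, C6, C2 and C5, with methylene carbons at C1 and C6, a cyano group on each of C2 and C5, and the cyclopropyl or acetoxy group on the ring atom C8.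

The zero of both barriers is the separated molecules; the geometries come from B3LYP-D3(BJ)/def2-SVP for both kinds of energy, the harmonic frequencies from the same level; the barriers are given at B3LYP-D3(BJ)/def2-SVP, in the gas phase, all of them; which barrier is the lower is said only for gaps over 1.0 kcal/mol; the zero-point-corrected energy is the electronic energy plus the zero-point energy of the harmonic vibrations.

In electronic energy one finds a barrier of 8.8 kcal/mol for the cyclopropyl member and of 11.0 kcal/mol for the acetoxy member: the cyclopropyl member has the lower barrier, by 2.2 kcal/mol.

In the zero-point-corrected energy, the cyclopropyl member has a barrier of 9.6 kcal/mol and the acetoxy member one of 11.7 kcal/mol; the cyclopropyl member's is the lower by 2.1 kcal/mol.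

The change from electronic energy to the zero-point-corrected energy moves the cyclopropyl member's barrier by +0.8 kcal/mol and the acetoxy member's by +0.7 kcal/mol; taken as the acetoxy member's barrier less the cyclopropyl member's, the gap is +2.2 kcal/mol in electronic energy and +2.1 kcal/mol in the zero-point-corrected energy, a move of 0.1 kcal/mol.

For the 67 pairs counted in this class, which 89 reactions make up, a barrier's move has a median size of 1.1 kcal/mol, a gap's move one of 0.1 kcal/mol, and eight of ten gaps move by no more than 0.3 kcal/mol; where the gap is called in electronic energy, in 44 pairs, the order holds in the zero-point-corrected energy in 44, turns in none and is too close to call in none; the count takes in this pair too.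

Where a further pair of the class comes in, the gap in electronic energy stands for the gap in the zero-point-corrected energy, give or take 0.3 kcal/mol in eight cases of ten; the barriers themselves move at least twice as far: 1.1 kcal/mol in the median against 0.1 kcal/mol; these numbers are on the change of the kind of energy alone, not on how true the harmonic treatment is.

This pair's own move of the gap, 0.1 kcal/mol, lies within the 0.3 kcal/mol that covers eight cases of ten; and the order stands: the lower barrier is the cyclopropyl member's in electronic energy and in the zero-point-corrected energy.

How often such an estimate holds was counted on some computed cases of the class; for further cases it may hold less often.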